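The question is which bonds change in the step `C[C:8](/[CH:4]=[C:9](/c1ccoc1)[CH:2]=[CH2:7])=[C:1]=O>>C[C:8]1=[CH:4][C:9](c2ccoc2)=[CH:2][CH2:7][C:1]1=O`, and how high its barrier stands. C1, the central carbon of the ketene, carries the oxygen and is double-bonded to C8, and C8 bears a methyl group. C7 is an unsubstituted methylene end, double-bonded to C2, which carries one hydrogen. C9, next to C2, bears a furyl group, and C4, between C8 and C9, carries one hydrogen. As drawn, from left to right, this step is a six-electron ring closure of a dienylketene to a cyclohexa-2,4-dienone. The reactant holds these six carbons in an open chain, with double bonds at C1-C8, C4-C9 and C2-C7. C1-C7 forms as a new single bond between the two ends of that chain, and a six-membered ring closes. C1-C8, C4-C9 and C2-C7 each drop to a single bond. C8-C4 and C9-C2 each rise to a double bond. In the product, C1 is a ring ketone carbon bonded to C7 and C8, and C7 is the one ring atom with no double bond. As its zero a barrier has the minimum at the reactant end of the path; a solvent model enters by single points alone, on the geometries optimised in the gas phase; all barriers rest on electronic energies from B3LYP-D3(BJ)/def2-SVP. This step's barrier stands at 6.5 kcal/mol in the gas phase and at 6.3 kcal/mol in a conductor-like polarizable continuum model of toluene, and the shift is -0.2 kcal/mol. Taking the 67 counted steps of the class together, the shift of the barrier has -0.2 kcal/mol as its median and -0.3 kcal/mol to -0.1 kcal/mol as the span of eight in ten; this step, itself counted, lies within that span. If a further step of this class is in question, the barrier in the gas phase less 0.2 kcal/mol serves as the estimate of the one in the conductor-like model of toluene; that estimate has a margin of 0.1 kcal/mol, the farthest that the span runs from its median; that margin is on the change of medium alone. For the step at hand, 6.5 kcal/mol less 0.2 kcal/mol gives 6.3 kcal/mol, the very value computed in the conductor-like model of toluene, to the tenth; had nothing been taken off, 0.2 kcal/mol would lie between the two.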